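What do the drawn structures give away before any number is asked for? The reactant `C[CH:7]1[O:5][CH:9](N)[NH:4]1` is a ring of four atoms: C7, O5, C9 and N4. C7 carries a methyl group and sits between O5 and N4. C9 carries an amino group and sits between O5 and N4 as well, so it has two nitrogen neighbours and one oxygen neighbour. The products are `[H]/[N:4]=[CH:9]\N` and `C[CH:7]=[O:5]`. To get there, C7-N4 breaks and C9-O5 breaks. C7-O5 rises to a double bond, and C9-N4 rises to a double bond. No atom moves from one fragment to the other; the ring simply comes apart into two pieces.

Which of the two breaking bonds would go first? The forecaster reasoned that the two are not equivalent. It reasoned that loosening C9-O5 would let the lone pairs of both nitrogen atoms support the positive character arising at C9, while the negative charge would gather on oxygen. The other sequence, the forecaster thought, would leave a cation at C7 with only a methyl group and one oxygen to help, and would put the negative charge on nitrogen. C9-O5 was therefore expected to stretch ahead of C7-N4. From so uneven a sequence the forecaster inferred that the path would run in two stages through a single saddle point. The forecaster judged that help from two nitrogen atoms should keep the barrier down for the opening of a four-membered ring. It expected a central transition state, arguing that the supported cation should form readily yet would still demand a good deal of stretching.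

Before any bond can be followed, what do the measures mean? Throughout, charges are IAO charges and bond orders are Wiberg bond orders in the IAO basis. And what do the energies refer to? Here the level is B3LYP-D3(BJ)/def2-SVP in the gas phase and the energies are given in electronic energy, unless something else is named; a barrier is counted from the minimum at the reactant end of the path.

Where do the two breaking bonds stand at the reactant end of the stretch? The calculation gives that at 1% of the stretch of the path in which the bonds change the electronic energy at B3LYP-D3(BJ)/def2-SVP in the gas phase is 8.6 kcal/mol above the minimum at the reactant end of the path, with C7-N4 at 1.47 Å (bond order 0.98), C9-O5 at 1.56 Å (0.80).

The next thing to know is where the top of the path lies. According to the calculation, the transition state comes at 44% of the stretch of the path in which the bonds change. On the position: the blind forecast that the transition state would be central holds: judged by how far the bond changes have come, the transition state is central.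

How do the two bonds compare at that top? The calculation finds that at the transition state, C7-N4 is less advanced than C9-O5. Each bond also has its own midpoint along the path: C9-O5 reaches half of its change at 31% of the stretch of the path in which the bonds change, and C7-N4 reaches half of its change at 59% of that stretch. On the sequence: the blind forecast that C9-O5 would change before C7-N4 along the path holds: along the path C9-O5 changes before C7-N4.

Does the gap between the two bonds split the path into separate episodes? On that question, the forecast that the path would run in two stages does not hold: along the path the bonds change in one stage.

What is left of the ring on the product side of the top? The calculation gives that at 76% of the stretch of the path in which the bonds change the electronic energy at B3LYP-D3(BJ)/def2-SVP in the gas phase is 10.5 kcal/mol above the minimum at the reactant end of the path, with C7-N4 at 1.99 Å (bond order 0.27), C9-O5 at 2.52 Å (0.02).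

Finally, how high is the top? For the path itself the calculation gives a barrier of 26.5 kcal/mol in electronic energy above the minimum at the reactant end of the path at B3LYP-D3(BJ)/def2-SVP in the gas phase. Energies taken on the same geometries with the second method give a barrier of 27.8 kcal/mol in electronic energy above the minimum at the reactant end of the path at ωB97M-V/def2-TZVP//B3LYP-D3(BJ)/def2-SVP in the gas phase. On the height: the blind forecast of 32.0 kcal/mol for the barrier in electronic energy above the minimum at the reactant end of the path at B3LYP-D3(BJ)/def2-SVP in the gas phase came out 5.5 kcal/mol too high.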